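In `[H]/N=[C:7](/N)[C:8](N)(N)[C-:2]=[NH2+:9]>>[H]/N=[C:7](/N)[C:2]([NH2:9])=[C:8](N)N`, C2-C7 is the bond to form and C8-C7 the bond to break. Sorted by what happens to the bonds, this step stands with steps that start from one molecule, from a public data set, recomputed alike, in which likewise a carbon-carbon bond forms, a carbon-carbon bond breaks, a carbon-carbon single bond becomes a double bond and a carbon-nitrogen double bond becomes a single bond. In the steps of one class the same bonds change and the same ones share an atom; the members have at most 10 non-hydrogen atoms.

What is the reactant? It is one open-chain molecule, with three carbons joined in the sequence C7, C8, C2. C8 is a saturated centre with four single bonds: to C7, to C2 and to two amino groups. C7 carries an imino group and an amino group. C2 has two neighbours, C8 and N9, and carries a formal negative charge. N9 is double-bonded to C2, bears two hydrogens and carries a formal positive charge.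

What happens at the reacting atoms? C7, with its imino and amino groups, passes from C8 to the neighbouring carbon C2. C2-N9 drops to a single bond, and C2-C8 rises to a double bond. At the saddle point C2, C7 and C8 form a ring, and N9 lies outside it.

What is new in the product? `[H]/N=[C:7](/N)[C:2]([NH2:9])=[C:8](N)N` has no formal charges, and its new double bond carries C7 and the amino group of N9 on C2 and two amino groups on C8.

Counted from the minimum at the reactant end of the path: electronic energies, gas phase, geometries from B3LYP-D3(BJ)/def2-SVP throughout. From B3LYP-D3(BJ)/def2-SVP to ωB97M-V/def2-TZVP this step's barrier goes from 28.5 kcal/mol to 30.9 kcal/mol: by +2.4 kcal/mol. Among the 137 steps of its class computed alike the median move is +3.5 kcal/mol; between +1.8 kcal/mol and +5.4 kcal/mol lie eight of ten: this step lies inside that span. For a next step computed alike expect the barrier at ωB97M-V/def2-TZVP within 1.9 kcal/mol of its barrier at B3LYP-D3(BJ)/def2-SVP plus the class's median: it held in eight of ten or more of these steps. Taken as it is, this step's barrier at B3LYP-D3(BJ)/def2-SVP misses the one at ωB97M-V/def2-TZVP by 2.4 kcal/mol; the class's median added gives a sum of 32.0 kcal/mol, 1.1 kcal/mol away: within the allowance. The 137 steps counted include this step.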